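Start with the drawing, `O=C1CC[N+:1](=[CH2:8])[N-:5]1.C[C:4]#[C:2]c1cc(F)cc(F)c1>>C[C:4]1=[C:2](c2cc(F)cc(F)c2)[CH2:8][N:1]2CCC(=O)[N:5]21`. One partner, `[CH2:8]=[N+:1]1CCC(=O)[N-:5]1`, is a ring with the methylene group C8 on the positively charged N1. Next to N1 stands the negatively charged N5, which also carries the carbonyl carbon of the ring. The other partner, `C[C:4]#[C:2]c1cc(F)cc(F)c1`, is an alkyne with a methyl group on C4 and a 3,5-difluorophenyl ring on C2. Two bonds form, C8-C2 and N5-C4, while C8-N1 drops to a single bond and C2-C4 drops from a triple to a double bond.

What is changed? In the other member the alkyne is `C[C:4]#[C:2]c1c(F)c(F)c(F)c(F)c1F`, with a pentafluorophenyl ring on C2. The varied ring sits directly on C2, an atom of the new bond C8-C2, and everything else stays as drawn.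

What should that do to the barrier? The forecaster reasoned that a fluorinated ring on C2 would make the alkyne the electron-poor partner. It expected donation from the N5 end into the empty orbital of the alkyne to be the main interaction, with negative charge building on C2 and spreading into the ring. The forecaster argued that a pentafluorophenyl ring would stabilise that charge better than a 3,5-difluorophenyl ring and would bring the empty orbital down further. The forecaster expected the pentafluorophenyl member to have the lower barrier and guessed the size of the gap.

The level is ωB97M-V/def2-TZVP//B3LYP-D3(BJ)/def2-SVP in the gas phase, the energies are given in electronic energy and a barrier is counted from the complex of the two partners, unless something else is named. On the order of the two barriers, the blind forecast that the pentafluorophenyl member would have the lower barrier holds: the barrier in electronic energy above the complex of the two partners at ωB97M-V/def2-TZVP//B3LYP-D3(BJ)/def2-SVP in the gas phase for the 3,5-difluorophenyl member, 19.2 kcal/mol, is higher than that for the pentafluorophenyl member, 17.5 kcal/mol. The blind forecast of 2.0 kcal/mol for the gap by which the pentafluorophenyl member would lie below the other, both barriers taken in electronic energy above the complex of the two partners at ωB97M-V/def2-TZVP//B3LYP-D3(BJ)/def2-SVP in the gas phase, came out 0.3 kcal/mol too large, which counts as a hit. Across the pair, the barrier in electronic energy above the complex of the two partners at ωB97M-V/def2-TZVP//B3LYP-D3(BJ)/def2-SVP in the gas phase of the 3,5-difluorophenyl member lies 1.7 kcal/mol above that of the pentafluorophenyl member.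

Now the two transition states. By bond order is meant the Wiberg bond order in the IAO basis, by charge the IAO charge, at B3LYP-D3(BJ)/def2-SVP. The varied ring stands on C2. The bond to ask about at that atom is C8-C2, and then N5-C4 at the other end of the alkyne. Beside their lengths come the charges on the four atoms of these two bonds. The two members are about the same in the C8-C2 distance, the N5-C4 distance, the charge on C8, the charge on N5, the charge on C2 and the charge on C4, all at the transition state. How far along the path does each transition state stand? The transition state is early in both members.

Where does the step end? In each product C2 and C4 stay joined inside the new ring. The reaction energy in electronic energy between the minima at the two ends of the path at ωB97M-V/def2-TZVP//B3LYP-D3(BJ)/def2-SVP in the gas phase for the pentafluorophenyl member, -50.7 kcal/mol, is lower than that for the 3,5-difluorophenyl member, -49.4 kcal/mol.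

A further pair of barriers stands beside these. The 3,5-difluorophenyl member has a barrier for the 3,5-difluorophenyl member of 17.1 kcal/mol in electronic energy above the complex of the two partners at B3LYP-D3(BJ)/def2-SVP in the gas phase. The pentafluorophenyl member has a barrier for the pentafluorophenyl member of 16.2 kcal/mol in electronic energy above the complex of the two partners at B3LYP-D3(BJ)/def2-SVP in the gas phase.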